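The bonds to make and break stand in this drawing: `FC(F)[CH2:9][OH:1].C[C:8](c1c(F)c(F)c(F)c(F)c1F)=[O:3]>>FC(F)[CH:9]=[O:1].C[C@H:8](c1c(F)c(F)c(F)c(F)c1F)[OH:3]`. H9-C8 and H1-O3 form; H9-C9 and O1-H1 break. So H9 leaves C9 for C8, and H1 leaves O1 for O3. C9-O1 gains double-bond character, and C8-O3 drops to a single bond. C9 carries a difluoromethyl group; C8 carries a methyl group and a pentafluorophenyl ring.

As drawn, from left to right, this step is an uncatalysed transfer of two hydrogens from an alcohol to a carbonyl group.

How high is the pass that carries both hydrogens across? Does that height stay put when the kind of energy changes, when the method changes, when a solvent is added? And where does the step end up?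

When someone quotes me a barrier, I want to know which barrier, so I start with the plainest number. The setting, unless another is named: electronic energy, ωB97M-V/def2-TZVP//B3LYP-D3(BJ)/def2-SVP, the gas phase, with a barrier measured from the separated molecules. On that footing the step has a barrier that comes to 33.9 kcal/mol above the separated molecules, in electronic energy at ωB97M-V/def2-TZVP//B3LYP-D3(BJ)/def2-SVP in the gas phase.

That figure is bare electronic energy, and a working chemist wants to see what the corrections do to it. Zero-point energy is the vibration that a molecule keeps even in its lowest state. With it counted in, the step shows a barrier that comes to 30.7 kcal/mol above the separated molecules, in electronic energy with zero-point energy at ωB97M-V/def2-TZVP//B3LYP-D3(BJ)/def2-SVP in the gas phase. Enthalpy gives a barrier that comes to 30.1 kcal/mol above the separated molecules, in enthalpy at ωB97M-V/def2-TZVP//B3LYP-D3(BJ)/def2-SVP in the gas phase. Free energy comes next, with a barrier that comes to 44.0 kcal/mol above the separated molecules, in free energy (harmonic, 1 atm) at ωB97M-V/def2-TZVP//B3LYP-D3(BJ)/def2-SVP in the gas phase. Giving the low modes their own treatment brings a barrier that comes to 44.9 kcal/mol above the separated molecules, in free energy (low modes after Grimme, 1 atm) at ωB97M-V/def2-TZVP//B3LYP-D3(BJ)/def2-SVP in the gas phase. Moving the standard state brings a barrier that comes to 42.1 kcal/mol above the separated molecules, in free energy (harmonic, 1 M) at ωB97M-V/def2-TZVP//B3LYP-D3(BJ)/def2-SVP in the gas phase. With the low-mode treatment on top, the same move brings a barrier that comes to 43.0 kcal/mol above the separated molecules, in free energy (low modes after Grimme, 1 M) at ωB97M-V/def2-TZVP//B3LYP-D3(BJ)/def2-SVP in the gas phase.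

Now I keep the same structures and change the method. Level after level on the same structures (the saddle point and the minima on both sides, from B3LYP-D3(BJ)/def2-SVP), the barrier in electronic energy above the separated molecules in the gas phase reads 23.9 kcal/mol at B3LYP-D3(BJ)/def2-SVP, 33.6 kcal/mol at M06-2X/def2-TZVP, 22.4 kcal/mol at PBE0-D3(BJ)/def2-SVP, 33.8 kcal/mol at ωB97X-D/def2-TZVP and 33.9 kcal/mol at ωB97M-V/def2-TZVP. Taking those methods one at a time, in electronic energy in the gas phase, the change from B3LYP-D3(BJ)/def2-SVP to M06-2X/def2-TZVP//B3LYP-D3(BJ)/def2-SVP raises the barrier, counted from the separated molecules, by 9.7 kcal/mol. Likewise, in electronic energy in the gas phase, the change from B3LYP-D3(BJ)/def2-SVP to ωB97X-D/def2-TZVP//B3LYP-D3(BJ)/def2-SVP raises the barrier, counted from the separated molecules, by 9.9 kcal/mol. On the other side, in electronic energy in the gas phase, the change from B3LYP-D3(BJ)/def2-SVP to PBE0-D3(BJ)/def2-SVP//B3LYP-D3(BJ)/def2-SVP lowers the barrier, counted from the separated molecules, by 1.5 kcal/mol.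

Solvent comes last. Here, going from the gas phase to a conductor-like polarizable continuum model of toluene at B3LYP-D3(BJ)/def2-SVP, in electronic energy, raises the barrier, counted from the separated molecules, by 1.6 kcal/mol. With the second model of that solvent, going from the gas phase to the SMD (solvation model based on density) continuum model of toluene at B3LYP-D3(BJ)/def2-SVP, in electronic energy, raises the barrier, counted from the separated molecules, by 1.6 kcal/mol. Changing the solvent, going from the gas phase to a conductor-like polarizable continuum model of acetonitrile at B3LYP-D3(BJ)/def2-SVP, in electronic energy, raises the barrier, counted from the separated molecules, by 2.7 kcal/mol. With its second model, going from the gas phase to the SMD (solvation model based on density) continuum model of acetonitrile at B3LYP-D3(BJ)/def2-SVP, in electronic energy, raises the barrier, counted from the separated molecules, by 2.2 kcal/mol.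

That leaves where the step lands. The step ends with an 11.0 kcal/mol reaction energy between the minima at the two ends of the path, in electronic energy at B3LYP-D3(BJ)/def2-SVP in the gas phase. It also ends with a 10.3 kcal/mol reaction energy between the minima at the two ends of the path, in electronic energy at ωB97M-V/def2-TZVP//B3LYP-D3(BJ)/def2-SVP in the gas phase.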